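I start with the drawings. One reaction is `FC(F)(F)[C:9]#[N+:8][O-:4].C[C:2](C(F)F)=[O:1]>>C[C@@:2]1(C(F)F)[O:4][N:8]=[C:9](C(F)(F)F)[O:1]1`. The other is `C=C[C:9]#[N+:8][O-:4].C[C:2](C(F)F)=[O:1]>>C=C[C:9]1=[N:8][O:4][C@@:2](C)(C(F)F)[O:1]1`. The ketone is the same in both, `C[C:2](C(F)F)=[O:1]`: C2 carries a methyl group and a difluoromethyl group, and O1 is double-bonded to it. The other partner differs in one group. In `[O-:4][N+:8]#[C:9]C(F)(F)F` that group is trifluoromethyl, and in `C=C[C:9]#[N+:8][O-:4]` it is vinyl. It stands on C9. Now I read off what must happen. Two bonds form, C9-O1 and O4-C2. A five-membered ring closes, with C2, O4, N8, C9 and O1 in it. The varied group sits directly on C9, an atom of a forming bond. O4 belongs to the other forming bond, and it stands two bonds away from C9, through N8.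

What does this one swap do to the barrier? Which forming bond answers to it, the one at C9 or the one at the other end? Where does the step finish in each member?

I need an energy now. Here the level is ωB97M-V/def2-TZVP//B3LYP-D3(BJ)/def2-SVP in the gas phase, energies are told in electronic energy and a barrier is measured from the separated molecules, save where something else is named. In the calculation, from the vinyl member to the trifluoromethyl member the barrier in electronic energy above the separated molecules at ωB97M-V/def2-TZVP//B3LYP-D3(BJ)/def2-SVP in the gas phase goes up by 4.9 kcal/mol, from 8.8 kcal/mol to 13.7 kcal/mol. A second computed pair stands beside it: the barrier in electronic energy above the separated molecules at B3LYP-D3(BJ)/def2-SVP in the gas phase for the trifluoromethyl member, 11.2 kcal/mol, is higher than that for the vinyl member, 6.6 kcal/mol.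

I go to the transition states, one bond at a time. The group stands on C9. The bond to ask about is C9-O1. How long is it in each member? In the optimised structures, C9-O1 at the transition state of the trifluoromethyl member, 1.93 Å, is shorter than that bond at the transition state of the vinyl member, 1.99 Å. I move to the other end of the forming ring. There the bond is O4-C2, and its carbon carries the same groups in both members. O4-C2 at the transition state of the trifluoromethyl member, 2.20 Å, is longer than that bond at the transition state of the vinyl member, 2.09 Å.

Next comes progress along each bond. By bond order is meant the Wiberg bond order in the IAO basis, at B3LYP-D3(BJ)/def2-SVP. Which of the two forming bonds has come further in the vinyl member? O4-C2 and C9-O1 are about equally far along at the transition state of the vinyl member. And in the trifluoromethyl member? C9-O1 and O4-C2 are about equally far along at the transition state of the trifluoromethyl member. I compare the two pairs of bonds as a whole. The two members are about the same in the mean share of their change in bond order that the two forming bonds have made and the synchronicity, all at the transition state. Where on the path do the saddle points lie? The transition state is early in both members.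

I turn to the finished ring. For the two products, the reaction energy in electronic energy between the separate, relaxed molecules of the two sides at ωB97M-V/def2-TZVP//B3LYP-D3(BJ)/def2-SVP in the gas phase for the vinyl member, -43.2 kcal/mol, and that for the trifluoromethyl member, -43.3 kcal/mol, are about the same.

Does the barrier go along with the O4-C2 distance here? In this pair the lower barrier in electronic energy above the separated molecules at ωB97M-V/def2-TZVP//B3LYP-D3(BJ)/def2-SVP in the gas phase goes with the shorter O4-C2 distance at the transition state.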